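On the board we have a five-membered ring with one ring nitrogen that bears a hydrogen, and a hydroxyl group on a ring carbon; the product as drawn keeps the ring, carries the oxygen as an oxide and has a cationic carbon beside the nitrogen.

`c1[nH][cH:9][cH:6][c:5]1[OH:4]>>C1=[C:5]([O-:4])[CH2:6][CH+:9]N1`

One hydrogen changes its place: O4-H4 breaks and C6-H4 forms.

In the order reactant end of the path, transition state, product end, the bonds that change have these Wiberg orders (IAO basis, at B3LYP-D3(BJ)/def2-SVP): C6-H4 0.00, 0.44, 0.92; O4-H4 0.86, 0.30, 0.02; O4-C5 1.05, 1.31, 1.70; C9-C6 1.52, 1.24, 1.05; C5-C6 1.29, 1.05, 0.92.

H4 is the hydroxyl hydrogen, O4 the oxygen it starts on, and C6 the ring carbon next to the carbon that holds the hydroxyl group; for these two bonds the calculation finds that at the transition state O4-H4, which breaks, has gone through 66% of its change in bond order, the most among the bonds that form or break, and C6-H4, which forms, through 48%, the least.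

Over the bonds that form or break (C6-H4 and O4-H4), and not over those that only change their order, the synchronicity at the transition state comes to 0.84; at 1 all of them would have gone through the same share of their change in bond order.

In e, and once more in the order reactant end of the path, transition state, product end, the named atoms bear these IAO charges, at B3LYP-D3(BJ)/def2-SVP: O4 -0.47, -0.55, -0.47; H4 0.35, 0.32, 0.17; C6 -0.27, -0.40, -0.32; C9 -0.10, -0.04, -0.10; C5 0.16, 0.27, 0.31.

C6 is the ring carbon that stands between C5 and C9 in the drawing, and in the computed charges the largest shift toward negative charge among the named atoms on the way to the transition state is C6's: 0.13 e.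

C5 is the ring carbon that holds O4, the neighbour of C6, and on the way to the transition state C5 has become more positive by 0.11 e: the largest such shift among the named atoms.

Reactant end of the path, transition state, product end: in that order, the sum of the Wiberg orders of the changing bonds that end at one atom: C6 (C6-H4, C9-C6 and C5-C6): 2.81, 2.73, 2.89, the transition state's neither the lowest nor the highest of the three by as much as 0.10; C5 (O4-C5 and C5-C6): 2.34, 2.36, 2.62, the transition state's neither the lowest nor the highest of the three by as much as 0.10.

With H4 passing from O4 to C6 across C5, in a ring of four atoms at the transition state, we write down a 78.1 kcal/mol barrier in electronic energy above the minimum at the reactant end of the path at ωB97M-V/def2-TZVP//B3LYP-D3(BJ)/def2-SVP in the gas phase.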